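`COC(=O)CC[CH2:1][c:4]1[n:7][o:6][c:9](=O)[o:3]1>>COC(=O)CC[CH2:1][N:7]=[C:4]=[O:3].O=[C:9]=[O:6]`

`CC(=O)C[CH2:1][c:4]1[n:7][o:6][c:9](=O)[o:3]1>>CC(=O)C[CH2:1][N:7]=[C:4]=[O:3].O=[C:9]=[O:6]`

One class holds both reactions shown: taken from left to right as drawn, either one is a loss of carbon dioxide from a dioxazolone to an isocyanate (the Lossen type).

In both the (methoxycarbonyl)methyl member and the acetyl member, the left-hand side is one molecule: a five-membered dioxazolone ring of two carbon atoms, two oxygen atoms and one nitrogen atom, carrying a carbon chain. The ring runs C4, N7, O6, C9, O3 and closes back on C4; C9 bears a carbonyl oxygen outside the ring, and C4 bears the chain through its methylene carbon C1. The right-hand side is two molecules: an isocyanate, in which C1 stands on N7 and N7 is joined through C4 to O3, and carbon dioxide, built from C9, O6 and the carbonyl oxygen of C9. The new bond is C1-N7. Gone are C1-C4, N7-O6 and C9-O3. C4-O3 and O6-C9 each rise to a double bond. The changed group is the (methoxycarbonyl)methyl group in the (methoxycarbonyl)methyl member and the acetyl group in the acetyl member. In each member it is bonded to the methylene carbon next to C1. On both sides it sits further off from the atoms whose bonds change, with that methylene carbon between it and C1.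

Lower means further towards the negative; at 1.0 kcal/mol or less apart, two reaction energies are too close to call; either member's reaction energy is a difference between the separate, relaxed molecules of the two sides: right-hand side less left-hand side; only the kind of energy changes; level and medium stay B3LYP-D3(BJ)/def2-SVP and the gas phase; the same structures, optimised at B3LYP-D3(BJ)/def2-SVP, are used for both kinds of energy, and the harmonic frequencies come from that level; each free energy is that of ideal gases at 1 atm and 298.15 K; one molecule ends as two in both reactions: translation and rotation are gained at the cost of vibration, a gain of entropy that the free energy counts and the electronic energy does not.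

Taken in electronic energy, the reaction energy is -37.1 kcal/mol in the (methoxycarbonyl)methyl member's case and -38.7 kcal/mol in the acetyl member's; the difference comes to 1.6 kcal/mol, and the lower value belongs to the acetyl member.

For the reaction energy in free energy the calculation returns -51.5 kcal/mol for the (methoxycarbonyl)methyl member and -52.6 kcal/mol for the acetyl member, so that the acetyl member lies 1.1 kcal/mol lower.

The difference, the acetyl member's reaction energy less the (methoxycarbonyl)methyl member's, is what a formal exchange would cost or give: the acetyl member's reaction forwards together with the (methoxycarbonyl)methyl member's backwards.

The shifts from electronic energy to free energy are -14.4 kcal/mol (the (methoxycarbonyl)methyl member) and -13.9 kcal/mol (the acetyl member); with its sign, the difference is -1.6 kcal/mol before and -1.1 kcal/mol after the change, 0.5 kcal/mol apart.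

The count for this class covers 269 pairs built from 190 reactions: by size, reaction energies shift by 14.1 kcal/mol in the median and differences change by 0.3 kcal/mol; eight in ten differences change by no more than 0.6 kcal/mol; ranking is possible in electronic energy for 104 pairs: in free energy the ranking comes out the same in 93, opposite in none, too close to call in 11; that count includes this pair.

For one more pair from the class, carry the difference in electronic energy over unchanged; eight times out of ten the difference in free energy lies within 0.6 kcal/mol of that; the lower member stays the lower in 93 of 104 pairs that can be ranked; single reaction energies are shifted at least twice as much, 14.1 kcal/mol against 0.3 kcal/mol in the median; the counts compare one setting with the other and give no verdict on the harmonic treatment.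

This pair's own difference changes by 0.5 kcal/mol between the two settings, within the rule's 0.6 kcal/mol; and the acetyl member keeps the lower reaction energy from electronic energy to free energy.

How often such an estimate holds was counted on some computed cases of the class; for further cases it may hold less often.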